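Which bonds are made and broken in `C[C@H:8]1[C:9](=[O:7])[CH2:4][CH:1]=[C:6]1c1ccoc1>>C/[CH:8]=[C:6](/c1ccoc1)[CH:1]=[CH2:4].[C-:9]#[O+:7]`? C8-C9 and C4-C9 break, and no bond forms between atoms that were apart.

As drawn, from left to right, this step is a cheletropic loss of carbon monoxide from a cyclic ketone to a diene.

What does the reactant hold at these atoms? It is a five-membered ring of C8, C9, C4, C1 and C6. C9 is the ketone carbon, double-bonded to O7 and bonded to both C8 and C4. C8 carries a methyl group and one hydrogen and is a stereocentre. C4 is a methylene group. C1 carries one hydrogen and stands in a double bond to C6, and C6 carries a furan ring, joined through a ring carbon that is not next to the furan oxygen.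

What becomes of the two fragments? C9 leaves with O7 as carbon monoxide, and C9-O7 becomes a triple bond, drawn with a formal negative charge on C9 and a formal positive charge on O7. The remaining ring carbons C8, C6, C1 and C4 make an open chain, with the methyl group at its C8 end. C8-C6 rises to a double bond, C1-C4 rises to a double bond, and C6-C1 drops to a single bond.

The level is B3LYP-D3(BJ)/def2-SVP throughout, and the kind of energy is electronic; a barrier is counted from the reactant at its lowest located minimum; no structure was relaxed in a solvent model: each such model acts on the gas-phase geometries as they are. This step has a barrier of 57.6 kcal/mol in the gas phase and one of 59.5 kcal/mol in a conductor-like polarizable continuum model of acetonitrile, and the shift is +1.9 kcal/mol. Among the steps counted for the class, 453 in all, this change of medium moves the barrier by +1.9 kcal/mol in the median; +1.0 kcal/mol to +2.4 kcal/mol covers eight of ten steps; this step belongs to those counted and lies within that span. With a further step of the class in view, the estimate of the barrier in the conductor-like model of acetonitrile is the value in the gas phase plus 1.9 kcal/mol, in most cases within 0.9 kcal/mol, the span's greatest distance from the median; the margin is on the shift alone, not on how true the continuum model is. For the step at hand, 57.6 kcal/mol plus 1.9 kcal/mol gives 59.5 kcal/mol, the very value computed in the conductor-like model of acetonitrile, to the tenth; the barrier in the gas phase, left as it is, lies 1.9 kcal/mol from the value computed in the conductor-like model of acetonitrile.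

How often such an estimate holds was counted on some computed cases of the class; for further cases it may hold less often.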